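`CC(C)C/[CH:1]=[CH:3]/[CH2:2][SiH:5](C)C>>CC(C)C[C@H:1]([CH:3]=[CH2:2])[SiH:5](C)C`

`C[SiH:5](C)[CH2:2]/[CH:3]=[CH:1]/c1ccccc1>>C[SiH:5](C)[C@@H:1](c1ccccc1)[CH:3]=[CH2:2]`

Taken from left to right as drawn, the one reaction is a 1,3-silyl shift of an allylsilane and so is the other.

One group separates the two reactions: C1 carries an isobutyl group in the isobutyl member and a phenyl group in the phenyl member. On the left-hand side of each reaction stands an open-chain allylsilane, with the dimethylsilyl silicon Si5 on the methylene carbon C2 and a trans double bond between C3 and C1. On the right-hand side stands a branched isomer that ends in a terminal vinyl group made up of C3 and C2; C1 is a stereocentre there, drawn with one configuration. In both members, the right-hand side has the bond Si5-C1, which the left-hand side lacks, and the bond Si5-C2 is gone. C2-C3 rises to a double bond, and C3-C1 drops to a single bond. The changed group stands directly on C1, an atom whose bonds change, on both sides of the reaction. On the left-hand side, C1 is an alkene carbon at the far end of the three-carbon chain from Si5. On the right-hand side, the group shares C1 with Si5 and the vinyl group.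

Both reaction energies are defined alike: the difference between the reactant and the product, each at its lowest located minimum, with the left-hand side subtracted; a difference of 1.0 kcal/mol or less is too close to call; above that, the lower reaction energy is the more negative or less positive one; the level B3LYP-D3(BJ)/def2-SVP and the gas phase are common to the four reaction energies; the four numbers rest on the structures optimised at B3LYP-D3(BJ)/def2-SVP, on which the harmonic frequencies are computed at the same level; the zero-point-corrected energy of a molecule is its electronic energy together with what its harmonic vibrations hold at absolute zero.

The reaction energies in electronic energy are 3.2 kcal/mol (the isobutyl member) and 5.4 kcal/mol (the phenyl member); the difference comes to 2.2 kcal/mol, and the lower value belongs to the isobutyl member.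

The isobutyl member has a reaction energy of 3.4 kcal/mol in the zero-point-corrected energy, the phenyl member one of 5.2 kcal/mol; the isobutyl member's reaction energy is the lower of the two, by 1.8 kcal/mol.

The difference, the phenyl member's reaction energy less the isobutyl member's, is what a formal exchange would cost or give: the phenyl member's reaction forwards together with the isobutyl member's backwards.

The isobutyl member's reaction energy shifts by +0.2 kcal/mol between electronic energy and the zero-point-corrected energy; the phenyl member's shifts by -0.2 kcal/mol; the difference was +2.2 kcal/mol and becomes +1.8 kcal/mol: a change of 0.4 kcal/mol.

For this class the count runs over 241 pairs, which draw on 183 reactions: one reaction energy shifts by 0.2 kcal/mol and a pair's difference by 0.2 kcal/mol (median sizes); in eight pairs out of ten the difference changes by 0.3 kcal/mol at most; ranking is possible in electronic energy for 133 pairs: in the zero-point-corrected energy the ranking comes out the same in 120, opposite in none, too close to call in 13; this pair was itself counted.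

If the pair is a new one of this class, the difference in electronic energy serves as the estimate in the zero-point-corrected energy, to within 0.3 kcal/mol eight times out of ten; in 120 of the 133 ranked pairs the lower member stays the same; single reaction energies are shifted no more than differences in this class: 0.2 kcal/mol against 0.2 kcal/mol in the median; whether the harmonic treatment is right in itself, these counts do not say.

This pair: a change of 0.4 kcal/mol in the difference, outside the 0.3 kcal/mol that covers eight pairs in ten; the isobutyl member stays the lower member, in electronic energy and in the zero-point-corrected energy.

How often such an estimate holds was counted on some computed cases of the class; for further cases it may hold less often.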